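The question: for the step `c1cc(-c2[nH]c3cc(-c4nc5cc(c(Br)cc5[nH]4)Br)ccc3n2)cc2[nH][c:1](nc21)[Cl:2].C1CCC[NH:5]1>>[Cl-:2].C1CCC[NH+:5]1[c:1]1nc2c([nH]1)cc(-c1[nH]c3cc(ccc3n1)-c1nc3c(cc(c(Br)c3)Br)[nH]1)cc2`, how high is the barrier and how long are C1-N5 and Cl2-C1 at the transition state?

The forecaster could see the structures and the bonds that change, and it could see no number of the calculation. As drawn, the step is an attack by a neutral amine on a heteroaryl carbon that carries chlorine. As drawn, C1 carries Cl2 and sits between the two nitrogens of a five-membered ring, and N5 is the ring nitrogen of the pyrrolidine. C1-N5 forms and Cl2-C1 breaks. N5 keeps its hydrogen, so the product side shows a positive formal charge on N5 beside chloride.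

The forecaster reasoned that C1 was the most electrophilic carbon in the molecule. It thought the pyridine-like nitrogen could take up electron density, and it thought the neighbouring pyrrole-like nitrogen would leave C1 less activated than a position on an electron-poor azine. The forecaster expected the charge separation to make the step costly. It judged a stable addition intermediate unlikely, and it pictured addition and loss of chloride as coupled. The forecaster reasoned that the hydrogens on N5 and on the neighbouring ring nitrogen could lean toward the departing chlorine and should lower the barrier. It concluded that lost ring conjugation and charge separation should outweigh that help. The forecaster expected C1-N5 to be largely formed at the saddle point but longer than a normal single bond. It expected Cl2-C1 to be clearly stretched, since the chlorine should carry substantial negative charge at the top of the barrier.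

A neural network potential named OrbMol v2 yielded both energies and geometries. Gas-phase electronic energy is meant, measured from the isolated molecules, except where stated. The step as drawn has a barrier of 14.3 kcal/mol. The blind guess of 37.0 kcal/mol for the barrier proved 22.7 kcal/mol too high. The barrier comes from one starting conformer.

Next come the two changing bonds. Bond orders (Wiberg) and charges come from GFN2-xTB. The calculation shows C1-N5 with a bond order of 0.50 at the saddle point and Cl2-C1 with a bond order of 0.84. The optimised structures have Cl2-C1 measuring 1.71 Å at the reactant end and Cl2-C1 at 1.84 Å at the saddle point. The forecast of 2.30 Å for Cl2-C1 lay 0.46 Å too long. On the nitrogen side, the computed geometries show a C1-N5 length of 1.43 Å at the product end and C1-N5 at 1.79 Å at the saddle. The guess of 1.65 Å for C1-N5 lay 0.14 Å too short. The potential imitates ωB97M-V/def2-TZVPD. The energy of the saddle point was lowered by three tenths of a kcal/mol, a correction fitted to DFT on steps of this kind.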